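Which bonds have to be made, and which only changed, in this reaction: `COC(OC)/[C:4](C)=[S+:7]/[O-:2].FC(F)(F)[C:8]#[CH:6]>>COC(OC)[C@:4]1(C)[S:7][O:2][C:8](C(F)(F)F)=[CH:6]1`?

Two bonds have to be made, C4-C6 and O2-C8, and no bond has to break outright. The step drawn here, read from left to right, is a 1,3-dipolar cycloaddition of a sulfine (a thiocarbonyl oxide) to an alkyne.

Let us take the molecules one at a time. The sulfine carries its reacting atoms in a chain of three: C4 is double-bonded to S7, and S7 is single-bonded to O2. Formal charges are drawn on this chain, a plus on S7 and a minus on O2. Besides S7, C4 bears a methyl group and a carbon that holds two methoxy groups and one hydrogen. The alkyne brings two reacting atoms, C6 and C8, joined by a triple bond. C6 is the terminal carbon and carries a hydrogen, while C8 carries the trifluoromethyl group.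

Now pair the ends. C4, the carbon end of the chain, meets C6, the hydrogen-bearing end of the alkyne. O2, the oxygen end, meets C8, the carbon with the trifluoromethyl group. The new bond C4-C6 forms, and the new bond O2-C8 forms. In the same step C4-S7 drops to a single bond, and C6-C8 becomes a double bond. S7-O2 is drawn single on both sides. At the saddle point the reacting atoms form a ring of five atoms.

The product holds a new five-membered ring containing sulfur and oxygen side by side, with no formal charges. C4 is now a stereocentre with four single bonds, and C8 bears both O2 and the trifluoromethyl group on the ring's double bond.

Geometries from B3LYP-D3(BJ)/def2-SVP; on them electronic energies in the gas phase, barriers from the separated molecules. This step's barrier reads 18.4 kcal/mol at B3LYP/def2-SVP and 10.5 kcal/mol at B3LYP-D3(BJ)/def2-SVP, a move by -7.9 kcal/mol. Eight of ten of the 511 steps of its class computed alike show a move between -10.6 kcal/mol and -6.8 kcal/mol, with a median of -8.9 kcal/mol: this step lies inside that span. A next step of this class computed alike: its barrier at B3LYP/def2-SVP plus the class's median, give or take 2.1 kcal/mol, is what to expect at B3LYP-D3(BJ)/def2-SVP: it held in eight of ten or more of these steps. This step's own sum, 9.5 kcal/mol, misses its barrier at B3LYP-D3(BJ)/def2-SVP by 1.0 kcal/mol: within the allowance. Oxidised sulfur needs a larger basis than def2-SVP. On the same geometries the more reliable ωB97M-V/def2-TZVP gives this step a barrier of 20.5 kcal/mol.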